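`C[SiH:5](C)[C:7](c1ccncc1)=[O:8]`

Si5-O8 forms and Si5-C7 breaks in `C[SiH:5](C)[C:7](c1ccncc1)=[O:8]>>C[SiH:5](C)[O:8][C:7]c1ccncc1`. As drawn, from left to right, this step is a 1,2-shift of silicon from carbon to oxygen in an acylsilane. In the reactant, Si5 carries two methyl groups and one hydrogen, and its remaining bond runs to C7, the carbonyl carbon. C7 has a double bond to O8 and a single bond to a pyridine ring, a six-membered ring with one nitrogen. That ring is joined to C7 through the ring carbon para to the nitrogen. Si5 and O8 are both bonded to C7, so the new bond joins two atoms that share a neighbour. In the product, O8 bears Si5 through that new bond, and C7-O8 drops to a single bond. C7 now bears two bonds, one to O8 and one to the ring: as drawn it is a carbene carbon, and the whole molecule is a siloxycarbene. The geometries come from B3LYP-D3(BJ)/def2-SVP; the barriers, electronic energies in the gas phase, count from the reactant at its lowest located minimum. Between B3LYP/def2-SVP and B3LYP-D3(BJ)/def2-SVP this step's barrier moves by +1.7 kcal/mol: from 35.6 kcal/mol to 37.3 kcal/mol. Of its class 87 steps are computed alike: for them that move has a median of +1.4 kcal/mol, and eight of ten lie between +0.6 kcal/mol and +2.0 kcal/mol: this step lies inside that span. For a next step of this class computed alike, add the class's median to its barrier at B3LYP/def2-SVP and allow 0.8 kcal/mol either way for the barrier at B3LYP-D3(BJ)/def2-SVP: it held in eight of ten or more of these steps. If nothing is added, this step's barrier at B3LYP/def2-SVP is 1.7 kcal/mol off the one at B3LYP-D3(BJ)/def2-SVP; the class's median added gives a sum of 37.0 kcal/mol, 0.3 kcal/mol away: within the allowance. This step is itself among the 87 steps counted.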